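How far along its path does the saddle point of this step lie, and does that go with the other steps of its class?

Let us start at the reactant end of the path, before any bond has started to change, where two separate molecules are present: `O=[C:3]=[CH:4]F.CC[CH:2]=[O:6]>>CC[C@@H:2]1[C@@H:4](F)[C:3](=O)[O:6]1`.

The step drawn here, read from left to right, is a [2+2] cycloaddition of a ketene with a carbonyl compound to a beta-lactone.

Take the left side atom by atom. The ketene `O=[C:3]=[CH:4]F` is a row of an oxygen, C3 and C4. C3 carries two double bonds, one to that oxygen and one to C4. C4 carries a fluorine and a hydrogen, which makes this molecule fluoroketene. The carbonyl compound `CC[CH:2]=[O:6]` is propanal, an aldehyde. Its carbonyl carbon, C2, has a double bond to O6 and carries a hydrogen and an ethyl group.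

Now go over to the right side, `CC[C@H:2]1[O:6][C:3](=O)[C@@H:4]1F`, and compare it with the left, bond by bond. C4-C2 is a new bond, and it joins the carbon that bears the fluorine to the carbon that bears the ethyl group. C3-O6 is the second new bond, and it joins the middle carbon of the ketene to the aldehyde oxygen. So two bonds form. C4-C3 drops to a single bond, and C2-O6 drops to a single bond as well. Neither of those pairs of atoms comes apart, and no bond breaks in this step.

Walk around the product: from O6 to C2, from C2 to C4, from C4 to C3, and from C3 back to O6. That is a ring of four atoms, two of them the former carbonyl partners and two the former ketene carbons.

Then look at what each ring atom bears. C3 keeps its double bond to the oxygen that lies outside the ring, so it is the carbonyl carbon of the lactone. C4 still bears its fluorine and its hydrogen. C2 still bears its ethyl group and its hydrogen. The fluorine and the ethyl group therefore stand on neighbouring ring carbons. O6 bears nothing beyond its two ring bonds. C2 and C4 are both stereocentres in the product, each drawn with a defined configuration.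

A bond's progress is the share made of its change in Wiberg bond order from end to end of the path; the energies, electronic, in the gas phase, at B3LYP-D3(BJ)/def2-SVP, count from the complex of the two partners.

The barrier comes to 14.9 kcal/mol, the reaction energy to -36.8 kcal/mol.

The saddle point in numbers: C4-C2 2.45 Å (bond order 0.22) and C3-O6 1.79 Å (bond order 0.42).

The 342 steps of its class, computed alike, have a median of 34% for how far the two forming bonds have come at the saddle point, and eight of ten lie between 29% and 41%; here it is 30% on the mean: this step lies at the lower edge of that span, within a point of its end.

Cut in two at their median reaction energy, -30.7 kcal/mol, these steps part so: the more downhill half has its saddle points at a median of 32%, the other half at 36%: 4 points apart, the more downhill half the less far along, but step by step the tie is weak (a correlation of +0.33 between reaction energy and progress; under +0.50): in this class the two halves do not part clearly; this step is of the more downhill half.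

Its class beside two others computed alike, in the order of their median reaction energies; each gives that median and the median of how far the bonds have come at the saddle points: 118 steps of the kind a 1,3-dipolar cycloaddition of a nitrile oxide to an alkyne: -76.2 kcal/mol, 18%; this step's own class, 342 steps: -30.7 kcal/mol, 34%; 32 steps of the kind a [2+2] cycloreversion of a cyclobutanone to a ketene and an alkene: +22.7 kcal/mol, 52%.

Within 7 points of the median of this step's class: there lie eight of ten or more of its steps, and so much a next step of the class has to allow for.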